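Which ways can this alkene add to this ring, and how high is each barrier?

Let us start with what the drawings show. The ring partner is `O=C1CC[N+:7](=[CH2:5])[N-:9]1`. Its methylene carbon C5 is double-bonded to N7, which bears the formal plus charge. N7 is bonded to N9, which bears the formal minus charge and sits next to the ring carbonyl group. The alkene is `O=[N+]([O-])[CH:3]=[CH2:2]`: C3 carries the nitro group, and C2 is the methylene end.

C5 and N9 must each take one alkene carbon, and there are two ways to pair them. If C5-C2 forms and N9-C3 forms, the nitro group ends up on the carbon bonded to N9, as in `O=C1CC[N:7]2[CH2:5][CH2:2][C@@H:3]([N+](=O)[O-])[N:9]12`. If C5-C3 forms and N9-C2 forms, the nitro group ends up on the carbon bonded to C5, as in `O=C1CC[N:7]2[CH2:5][C@H:3]([N+](=O)[O-])[CH2:2][N:9]12`. Each pairing comes in an endo and an exo shape. The four paths are the endo substituted carbon at nitrogen path, the exo substituted carbon at nitrogen path, the exo substituted carbon at carbon path and the endo substituted carbon at carbon path. On each of them C5-N7 drops to a single bond and C2-C3 drops to a single bond.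

The forecaster reasoned that the nitro group would leave C2 as the electrophilic end of the alkene. It reasoned that N9 should be the nucleophilic end of the dipole and C5 the electrophilic one. The forecaster expected that N9 would pair with C2 and C5 with C3. The forecaster expected that both substituted carbon at carbon paths would lie below both substituted carbon at nitrogen paths. The forecaster judged that endo would lie slightly below exo in the substituted carbon at carbon pair. It thought that this order would reverse in the substituted carbon at nitrogen pair, with the endo nitro group pushed against the ring carbonyl side.

The level is ωB97M-V/def2-TZVP//B3LYP-D3(BJ)/def2-SVP in the gas phase, the energies are given in electronic energy and a barrier is counted from the separated molecules, unless something else is named. On the four barriers, the blind forecast that the barriers would rise in the order the endo substituted carbon at carbon path, the exo substituted carbon at carbon path, the exo substituted carbon at nitrogen path and the endo substituted carbon at nitrogen path does not hold: in rising order of the barrier in electronic energy above the separated molecules at ωB97M-V/def2-TZVP//B3LYP-D3(BJ)/def2-SVP in the gas phase: the endo substituted carbon at carbon path, 0.6 kcal/mol; the exo substituted carbon at carbon path, 3.6 kcal/mol, and the endo substituted carbon at nitrogen path, 3.8 kcal/mol, about the same; the exo substituted carbon at nitrogen path, 5.6 kcal/mol.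

Take the two substituted carbon at carbon paths. The endo substituted carbon at carbon path is favoured over the exo substituted carbon at carbon path, of the paths computed. In the calculation, the barrier in electronic energy above the separated molecules at ωB97M-V/def2-TZVP//B3LYP-D3(BJ)/def2-SVP in the gas phase of the endo substituted carbon at carbon path lies 3.0 kcal/mol below that of the exo substituted carbon at carbon path. Across the two pairings of the endo shape, the barrier in electronic energy above the separated molecules at ωB97M-V/def2-TZVP//B3LYP-D3(BJ)/def2-SVP in the gas phase of the endo substituted carbon at carbon path lies 3.2 kcal/mol below that of the endo substituted carbon at nitrogen path.

Now the transition states. By bond order is meant the Wiberg bond order in the IAO basis, by charge the IAO charge, at B3LYP-D3(BJ)/def2-SVP. The transition state is early in all four paths.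

We begin with the endo shape of the nitrogen pairing. C5-C2 has made 46% of its change in bond order at the transition state of the endo substituted carbon at nitrogen path, and N9-C3 has made 18% of its change in bond order. C5-C2 is further along than N9-C3 at the transition state of the endo substituted carbon at nitrogen path.

Its exo partner comes next. C5-C2 has made 44% of its change in bond order at the transition state of the exo substituted carbon at nitrogen path, and N9-C3 has made 23% of its change in bond order. C5-C2 is further along than N9-C3 at the transition state of the exo substituted carbon at nitrogen path.

Then we turn to the carbon pairing. C5-C3 has made 29% of its change in bond order at the transition state of the exo substituted carbon at carbon path, and N9-C2 has made 44% of its change in bond order. For its endo partner, C5-C3 has made 22% of its change in bond order at the transition state of the endo substituted carbon at carbon path, and N9-C2 has made 50% of its change in bond order. N9-C2 is further along than C5-C3 at the transition state of the endo substituted carbon at carbon path.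

Now the charge on N9 at these transition states. The calculation has a charge of -0.27 e on N9 at the transition state of the endo substituted carbon at nitrogen path, beside a charge of -0.28 e on N9 at the transition state of the exo substituted carbon at nitrogen path. The carbon pairing shows a charge of -0.25 e on N9 at the transition state of the exo substituted carbon at carbon path, beside a charge of -0.23 e on N9 at the transition state of the endo substituted carbon at carbon path.

Does the charge on N9 at the transition state go along with the barrier?

Among the four paths, in every pair that differs in both, the lower barrier in electronic energy above the separated molecules at ωB97M-V/def2-TZVP//B3LYP-D3(BJ)/def2-SVP in the gas phase goes with the less negative charge on N9 at the transition state; in two further pairs the barrier differs though that charge does not.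

Now the reaction energies. In rising order of the reaction energy in electronic energy between the separate, relaxed molecules of the two sides at ωB97M-V/def2-TZVP//B3LYP-D3(BJ)/def2-SVP in the gas phase: the endo substituted carbon at nitrogen path, -48.7 kcal/mol, and the exo substituted carbon at nitrogen path, -48.7 kcal/mol, about the same; the exo substituted carbon at carbon path, -46.4 kcal/mol, and the endo substituted carbon at carbon path, -45.7 kcal/mol, about the same.

Does the reaction energy go along with the barrier here?

Among the four paths, in every pair that differs in both, the lower barrier in electronic energy above the separated molecules at ωB97M-V/def2-TZVP//B3LYP-D3(BJ)/def2-SVP in the gas phase goes with the higher reaction energy between the separate, relaxed molecules of the two sides; in two further pairs the barrier differs though the reaction energy does not.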